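A forecaster was shown the drawn structures of one rearrangement, the bonds that change, and the level and medium at which an answer was wanted. It had no geometry, no energy and no bond order. The reactant is `O=[CH:6][NH:3]O[C:4]#[N:7]` and the product is `O=[CH:6]/[N:7]=[C:4]1/O[NH:3]1`. In the reactant the formyl carbon C6 is bonded to N3, N3 is bonded to an oxygen atom, and that oxygen carries the cyano group made of C4 and N7. In the product C6 is bonded to N7, and N3, the oxygen atom and C4 make up a ring of three atoms. The step therefore requires that N3-C6 breaks, that C6-N7 forms and that N3-C4 forms. The drawn triple bond between C4 and N7 becomes an exocyclic double bond. At the saddle point the reacting atoms N3, C4, N7 and C6 form a ring of four atoms.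

From these drawings the forecaster reasoned that a small ring bought at the price of a triple bond should make the step cost energy. It reasoned that such a step should have a late transition state. The forecaster argued that the cyano group would have to bend to let C6 reach N7, and that this deformation should add to the barrier. It thought that attack of N7 on the formyl carbon and of N3 on C4 could help, but it expected neither to offset the cost. The forecaster concluded that the barrier should be high. On the geometry, it expected C6-N7 to be partly formed at the transition state. It expected N3-C4 to be the shorter of the two new bonds, since it thought that ring closure should be more advanced than the transfer of the formyl group.

The geometry comes first. In the optimised saddle point, which has a single imaginary frequency of 497i cm-1, the ring-closing contact appears as an N3-C4 distance of 2.05 Å at the transition state, against an N3-C4 distance of 1.39 Å at the product end of the path. The blind forecast of 1.75 Å for N3-C4 at the transition state came out 0.30 Å too short. The bond that takes up the formyl carbon shows a C6-N7 distance of 1.78 Å, to be set beside a C6-N7 distance of 1.41 Å at the product end of the path. For this second contact, the blind forecast of 1.85 Å for C6-N7 at the transition state came out 0.07 Å too long, which counts as a hit. The bond being given up has an N3-C6 distance of 2.23 Å, starting from an N3-C6 distance of 1.39 Å at the reactant end of the path.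

How far each bond has come is a question for the bond orders. Throughout, charges are IAO charges and bond orders are Wiberg bond orders in the IAO basis, at B3LYP-D3(BJ)/def2-SVP. At the saddle point the calculation finds an N3-C4 bond order of 0.13 at the transition state and a C6-N7 bond order of 0.47, and for the departing bond an N3-C6 bond order of 0.31. Expressed as progress, N3-C4 stands at 12% of its change in bond order, while C6-N7 stands at 44% of its change in bond order. The forecast that N3-C4 would be the shorter and more advanced of the two new bonds does not hold. For the third bond, N3-C6 stands at 73% of its change in bond order. The cyano bond itself retains a C4-N7 bond order of 2.21. On average the three forming and breaking bonds stand at 43% of their change in bond order, and the spread among them is expressed by a synchronicity of 0.64 at the transition state. As to where the saddle point lies between the two minima, the blind forecast that the transition state would be late does not hold: the transition state is central. On the sequence of ring closure, along the path C6-N7 changes before N3-C4, and along the path N3-C4 lags behind N3-C6; the path has a single stage.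

The charges on the two nitrogen atoms can be followed in the same way. N3 carries a charge of -0.18 e on N3 at the reactant end of the path and a charge of -0.40 e on N3 at the transition state. N7 carries a charge of -0.26 e on N7 at the reactant end of the path and a charge of -0.34 e on N7 at the transition state.

The energies remain. For these, the level is ωB97M-V/def2-TZVP//B3LYP-D3(BJ)/def2-SVP in the gas phase and the energies are given in electronic energy, unless something else is named; a barrier is counted from the minimum at the reactant end of the path. The two ends of the path are separated by a 7.5 kcal/mol reaction energy in electronic energy between the minima at the two ends of the path at ωB97M-V/def2-TZVP//B3LYP-D3(BJ)/def2-SVP in the gas phase. Two other functionals were applied to the same geometries, one giving a 71.8 kcal/mol barrier in electronic energy above the minimum at the reactant end of the path at B3LYP-D3(BJ)/def2-SVP in the gas phase. The other yields a 72.0 kcal/mol barrier in electronic energy above the minimum at the reactant end of the path at M06-2X/def2-TZVP//B3LYP-D3(BJ)/def2-SVP in the gas phase. At the reference level the climb comes out as a 69.2 kcal/mol barrier in electronic energy above the minimum at the reactant end of the path at ωB97M-V/def2-TZVP//B3LYP-D3(BJ)/def2-SVP in the gas phase. The blind forecast of 42.0 kcal/mol for the barrier in electronic energy above the minimum at the reactant end of the path at ωB97M-V/def2-TZVP//B3LYP-D3(BJ)/def2-SVP in the gas phase came out 27.2 kcal/mol too low.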